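`O[c:8]1o[c:5]([OH:3])[cH:7][c:6]1O>>O[C:8]1([OH:3])[O+]=[C-:5][CH:7]=[C:6]1O` Drawn on the left is a five-membered furan ring that bears three hydroxyl groups and one ring hydrogen; on the right the ring oxygen is drawn positive, a neighbouring ring carbon negative, and the other carbon next to the ring oxygen holds two hydroxyl groups. One hydroxyl group changes its place across the ring oxygen: C8-O3 forms and C5-O3 breaks. Is it the ring carbon that the hydroxyl group leaves whose charge changes most on the way to the transition state?

The IAO charges on the labelled atoms, at B3LYP-D3(BJ)/def2-SVP, in e, each at the reactant end of the path, at the transition state and at the product end: O3 -0.45, -0.50, -0.51; C5 0.36, -0.04, -0.04; C7 -0.30, -0.22, -0.27; C6 0.07, 0.16, 0.23; C8 0.30, 0.55, 0.54. C5 is the ring carbon between the ring oxygen and the carbon with the hydrogen, drawn with a formal negative charge in the product, and on the way to the transition state C5 has become more negative by 0.40 e: the largest such shift among the labelled atoms. C8 lies on the other side of the ring oxygen and keeps its own hydroxyl group while it receives O3; in the calculation, on the way to the transition state C8 has become more positive by 0.25 e: the largest such shift among the labelled atoms.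

Once more in the order reactant end of the path, transition state, product end, the bonds that change have these Wiberg orders (IAO basis, at B3LYP-D3(BJ)/def2-SVP): C8-O3 0.02, 0.46, 1.01; C5-O3 1.08, 0.66, 0.02; C5-C7 1.58, 1.03, 1.17; C6-C7 1.15, 1.75, 1.65; C8-C6 1.54, 0.95, 0.92. A synchronicity of 1 would mean that the bonds that form or break (C8-O3 and C5-O3) have all gone through the same share of their change in bond order at the transition state; it is 0.95, and the bonds that only change their order are not counted in it. The transition state has a single imaginary frequency of 435i cm-1; of the stretching of the two forming and breaking bonds in that mode C8-O3 makes up the largest share, 60%. Reactant end of the path, transition state, product end: in that order, the sum of the Wiberg orders of the changing bonds that end at one atom: C5 (C5-O3 and C5-C7): 2.66, 1.69, 1.19, the transition state's neither the lowest nor the highest of the three by as much as 0.10; C8 (C8-O3 and C8-C6): 1.56, 1.41, 1.93, the transition state's the lowest of the three. For this passage of the hydroxyl group O3 from one carbon beside the ring oxygen to the other, the computed path shows a barrier in electronic energy above the minimum at the reactant end of the path at ωB97M-V/def2-TZVP//B3LYP-D3(BJ)/def2-SVP in the gas phase that comes to 93.8 kcal/mol.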